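Look at what sits on the reacting atoms in this step: `CCC(=O)/[CH:5]=[CH:9]/[CH2:8][Se@:4](C)=[O:2]>>CCC(=O)[C@@H:5]([CH:9]=[CH2:8])[O:2][Se:4]C`. The step drawn here, read from left to right, is a [2,3]-sigmatropic rearrangement of an allylic sulfoxide or selenoxide (the Mislow-Evans type). What is the reactant? It is an open chain with a ketone carbonyl bonded to an ethyl group and to C5. C5 is joined by a double bond to C9, and C9 is bonded to the methylene carbon C8. C8 is bonded to Se4, which carries a methyl group and a double bond to O2, and the drawing gives Se4 a defined configuration. What is the product? C5 now carries a hydrogen, the ketone carbonyl, C9 and O2, and the drawing gives it a defined configuration. C9 and C8 make up a vinyl group, and O2 links C5 to Se4, the atom that bears the methyl group. Which bonds change? C5-O2 forms and C8-Se4 breaks. C9-C8 rises to a double bond, C5-C9 drops to a single bond, and Se4-O2 drops to a single bond. At the saddle point the reacting atoms form a ring of five atoms, and the shape there is s-cis: the oxygen of the carbonyl group on C5 lies on the same side of its bond to C5 as the double bond C5-C9. One level serves throughout, B3LYP-D3(BJ)/def2-SVP, and the energies are electronic; the structures are the gas-phase ones throughout, and a solvent model is laid on them in single-point calculations; each barrier stands above the reactant at its lowest located minimum. From the gas phase to a conductor-like polarizable continuum model of acetonitrile this step's barrier goes from 9.3 kcal/mol to 12.3 kcal/mol; that makes a shift of +3.0 kcal/mol. Across the 157 steps counted in this class, the barrier shifts by a median of +2.8 kcal/mol, in eight of ten steps by +1.9 kcal/mol to +3.4 kcal/mol; this step is one of the counted; it lies within that span. Turning to a further step of this class, to get the barrier in the conductor-like model of acetonitrile, add 2.8 kcal/mol to the one in the gas phase; the margin on that is 0.9 kcal/mol (so far does the span reach from its median); the margin is on the shift alone, not on how true the continuum model is. This step's barrier by the rule is 9.3 kcal/mol plus 2.8 kcal/mol, which is 12.1 kcal/mol; the barrier computed in the conductor-like model of acetonitrile is 12.3 kcal/mol, so that 0.2 kcal/mol lies between the two, inside the margin; the barrier in the gas phase, left as it is, lies 3.0 kcal/mol from the value computed in the conductor-like model of acetonitrile. B3LYP-D3(BJ)/def2-SVP puts this step's gas-phase barrier too low: on the same geometries ωB97M-V/def2-TZVP gives 18.5 kcal/mol.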